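The methoxymethyl member is drawn as `COC[C:3]1=[CH:7][C:4](=O)[C@@H:1]1[Si](C)(C)C>>COC/[C:3]([CH:7]=[C:4]=O)=[CH:1]\[Si](C)(C)C`, and the ethoxycarbonyl member as `CCOC(=O)[C:3]1=[CH:7][C:4](=O)[C@@H:1]1[Si](C)(C)C>>CCOC(=O)/[C:3]([CH:7]=[C:4]=O)=[CH:1]\[Si](C)(C)C`.

One class holds both reactions shown: taken from left to right as drawn, either one is an electrocyclic ring opening of a cyclobutenone to a vinylketene.

The single change between the two structures is the group on C3: the methoxymethyl member carries a methoxymethyl group there, and the ethoxycarbonyl member carries an ethoxycarbonyl group. The left-hand side of each reaction is a cyclobutenone, with a four-membered carbon ring. Around that ring, C3 is double-bonded to C7, C7 is joined to the carbonyl carbon C4, and C4 is joined to C1, which bears the trimethylsilyl group and closes the ring back to C3. The right-hand side of each reaction is an open-chain vinylketene, in which C4 is the ketene carbon, C7 links it to C3, and C1 is the far end of a carbon-carbon double bond. The same bonds change in both reactions. C4-C1 breaks, and no pair of atoms is newly joined. C4-C7 rises to a double bond, C3-C1 rises to a double bond, and C7-C3 drops to a single bond. The changed group stands directly on C3 on both sides, an atom whose bonds change. Within that group, no bond changes.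

Lower means further towards the negative; at 1.0 kcal/mol or less apart, two reaction energies are too close to call; what is compared throughout is the electronic reaction energy at B3LYP-D3(BJ)/def2-SVP; a reaction energy is, for both members, the difference between the reactant and the product, each at its lowest located minimum, left-hand side subtracted from right-hand side; in the solvent model no structure is relaxed again: reactants and products stand as optimised in the gas phase.

The methoxymethyl member has a reaction energy of -3.8 kcal/mol in the gas phase, the ethoxycarbonyl member one of -7.2 kcal/mol: the ethoxycarbonyl member is lower in reaction energy by 3.4 kcal/mol.

In a conductor-like polarizable continuum model of acetonitrile, -2.0 kcal/mol is computed as the reaction energy of the methoxymethyl member, -5.2 kcal/mol as that of the ethoxycarbonyl member; the ethoxycarbonyl member's reaction energy is the lower of the two, by 3.2 kcal/mol.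

The difference, the ethoxycarbonyl member's reaction energy less the methoxymethyl member's, is what a formal exchange would cost or give: the ethoxycarbonyl member's reaction forwards together with the methoxymethyl member's backwards.

The methoxymethyl member's reaction energy shifts by +1.8 kcal/mol between the gas phase and the conductor-like model of acetonitrile; the ethoxycarbonyl member's shifts by +2.0 kcal/mol; the difference reads -3.4 kcal/mol in the gas phase and -3.2 kcal/mol in the conductor-like model of acetonitrile and so changes by 0.2 kcal/mol.

From 256 reactions of this class 275 pairs were formed and counted: this change of medium shifts a reaction energy by 1.8 kcal/mol and the difference within a pair by 0.5 kcal/mol, median sizes; in eight pairs out of ten the difference changes by at most 1.0 kcal/mol; a lower member is named in the gas phase in 198 pairs; in the conductor-like model of acetonitrile that member stays lower in 184, gives way in none, and the call is too close in 14; this pair is part of that count.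

If a further pair from the class is to be judged, estimate the difference in the conductor-like model of acetonitrile by the one in the gas phase; eight times out of ten the two lie within 1.0 kcal/mol; in 184 of the 198 ranked pairs the lower member stays the same; for a single reaction energy the median shift is 1.8 kcal/mol, two times the difference's 0.5 kcal/mol or more; whether the continuum model is right in itself, these counts do not say.

This pair's own difference changes by 0.2 kcal/mol between the two settings, within the rule's 1.0 kcal/mol; in the gas phase as in the conductor-like model of acetonitrile, the lower reaction energy belongs to the ethoxycarbonyl member.

How often such an estimate holds was counted on some computed cases of the class; for further cases it may hold less often.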